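`CCCC[c:2]1[n:7][n:8][n:3](C)[n:4]1>>CCCC[C:2]#[N+:4][N-:3]C.[N:7]#[N:8]`

`CC(=O)OCC[c:2]1[n:7][n:8][n:3](C)[n:4]1>>CC(=O)OCC[C:2]#[N+:4][N-:3]C.[N:7]#[N:8]`

Read from left to right, both reactions drawn here are of one class: each is a loss of dinitrogen from a 2-substituted tetrazole to a nitrile imine.

The same ring reacts in the propyl member and in the acetoxymethyl member: a five-membered ring of one carbon, C2, and four nitrogens, running C2, N7, N8, N3, N4 and back to C2, with a methyl group on N3. In both members C2-N7 and N3-N8 break, and no new bond forms between atoms that were apart. N7 and N8 leave as dinitrogen, with N8-N7 as its triple bond. The other product keeps the chain C2, N4, N3: C2-N4 is a triple bond as drawn, N4 carries a formal positive charge, and N3, still bearing its methyl group, carries a formal negative charge. This open chain is the nitrile imine. C2 also keeps a methylene carbon in both members, and the one change lies on that methylene carbon. In the propyl member it bears a propyl group, a chain of three carbons. In the acetoxymethyl member it bears an acetoxymethyl group, a second methylene carbon joined through oxygen to an acetyl carbonyl. The changed group stands one carbon away from C2, an atom that loses a bond, and none of its atoms is labelled.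

The barriers are given at B3LYP-D3(BJ)/def2-SVP, in the gas phase, all of them; one set of geometries, from B3LYP-D3(BJ)/def2-SVP, serves both kinds of energy, and the harmonic frequencies come from there too; either member's barrier starts from the reactant at its lowest located minimum; at 1.0 kcal/mol or less a gap counts as too close to call; for the free energies every molecule counts as an ideal gas at 1 atm and 298.15 K.

The propyl member comes to a barrier of 44.0 kcal/mol in electronic energy, the acetoxymethyl member to one of 45.6 kcal/mol; between the two lies a gap of 1.6 kcal/mol, the propyl member being the lower.

For the propyl member the barrier in free energy is 39.7 kcal/mol, for the acetoxymethyl member it is 40.7 kcal/mol; with 1.0 kcal/mol between the two, the barriers are too close to call.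

With the change of the kind of energy the propyl member's barrier moves by -4.3 kcal/mol and the acetoxymethyl member's by -4.9 kcal/mol; the gap, the acetoxymethyl member's barrier less the propyl member's, goes from +1.6 kcal/mol to +1.0 kcal/mol: a move of 0.6 kcal/mol.

Across 46 counted pairs of 46 reactions in this class, 4.7 kcal/mol is the median size of a barrier's move and 0.2 kcal/mol that of a gap's; eight of ten gaps move by 0.6 kcal/mol or less; 30 of the pairs have a gap that is called in electronic energy: in free energy the order is kept in 25 of these, turned round in none and too close to call in 5; this pair is one of those counted.

When a further pair of the class is taken up, the gap in free energy is estimated as the gap in electronic energy, plus or minus 0.6 kcal/mol in eight cases of ten; a barrier by itself moves by 4.7 kcal/mol in the median, at least twice as far as a gap (0.2 kcal/mol); these numbers are on the change of the kind of energy alone, not on how true the harmonic treatment is.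

For this pair the gap's move is 0.6 kcal/mol: within the 0.6 kcal/mol that covers eight cases of ten; the order of the two is called in electronic energy and too close to call in free energy.

How often such an estimate holds was counted on some computed cases of the class; for further cases it may hold less often.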